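`N#[C:6][CH:9](N)[CH:2](N)[NH2:1]`

Four atoms make the ring in which everything happens at the saddle point: N1, C2, C9 and C6. Writing the step out for later: `N#[C:6][CH:9](N)[CH:2](N)[NH2:1]>>N/[CH:9]=[CH:2]/N.N#[C:6][NH2:1]`.

Reading the reactant `N#[C:6][CH:9](N)[CH:2](N)[NH2:1]`: C9 carries an amino group and the cyano carbon C6. Its neighbour C2 carries two amino groups, and one of these is N1. In the products, N1 sits on C6 in `N#[C:6][NH2:1]`, and what remains of the carbon chain is `N/[CH:9]=[CH:2]/N`.

Bond bookkeeping, taken from the drawings alone. N1-C6 forms. C9-C6 breaks. C2-N1 breaks. C2-C9 rises to a double bond. So the cyano carbon and the amino nitrogen leave neighbouring carbons joined to each other, and the two carbons keep one amino group each.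

All geometries, meaning the saddle point and the minima on either side of it, were optimised at B3LYP-D3(BJ)/def2-SVP in the gas phase. The other levels are single points on those same structures.

Questions to keep open while reading on. How high is the barrier for a step that breaks two bonds across a four-membered ring? How far does that number move when the functional and the basis set are exchanged? Does the reaction energy move as well?

Convention for what comes next: barriers are counted from the minimum at the reactant end of the path; unless something else is named they are given in electronic energy, in the gas phase, at B3LYP-D3(BJ)/def2-SVP.

Barriers: with the saddle point and the minima on both sides kept as optimised at B3LYP-D3(BJ)/def2-SVP, the barrier in electronic energy above the minimum at the reactant end of the path in the gas phase comes to 64.8 kcal/mol at M06-2X/def2-TZVP, 63.3 kcal/mol at ωB97M-V/def2-TZVP and 57.3 kcal/mol at B3LYP-D3(BJ)/def2-SVP.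

Now the reaction energies, beginning with the geometry's own level, where the calculation gives a reaction energy of 5.8 kcal/mol in electronic energy between the minima at the two ends of the path at B3LYP-D3(BJ)/def2-SVP in the gas phase. The next level gives a reaction energy of 10.4 kcal/mol in electronic energy between the minima at the two ends of the path at M06-2X/def2-TZVP//B3LYP-D3(BJ)/def2-SVP in the gas phase. The remaining level gives a reaction energy of 12.1 kcal/mol in electronic energy between the minima at the two ends of the path at ωB97M-V/def2-TZVP//B3LYP-D3(BJ)/def2-SVP in the gas phase.

Then the shifts of the barrier against the geometry's own level, same order of levels. According to the calculation, going from B3LYP-D3(BJ)/def2-SVP to M06-2X/def2-TZVP//B3LYP-D3(BJ)/def2-SVP, in electronic energy in the gas phase, raises the barrier, counted from the minimum at the reactant end of the path, by 7.5 kcal/mol. For the other functional, going from B3LYP-D3(BJ)/def2-SVP to ωB97M-V/def2-TZVP//B3LYP-D3(BJ)/def2-SVP, in electronic energy in the gas phase, raises the barrier, counted from the minimum at the reactant end of the path, by 6.0 kcal/mol.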